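What could the forecaster see? Only the drawn molecules, the list of bonds that change, and the question. No energy, no geometry, no charge. I start from the same place.

The whole step is `C#[C:1][C:3](N)=O.C/[CH:7]=[CH:4]/C>>C#[C:1][CH:7](C)[CH:4](C)[C:3](N)=O`. For the names, partner A is `C#[C:1][C:3](N)=O`, which bears C1 and C3, and partner B is `C/[CH:7]=[CH:4]/C`, which bears C4 and C7. I read off the drawing what has to happen. C7-C1 forms. C4-C3 forms. C3-C1 breaks. C7-C4, drawn double in partner B, drops to a single bond. The reacting atoms are C1, C3, C4 and C7, and they make a ring of four atoms at the transition state. An ethynyl group ends up on C7, a carbamoyl group on C4.

Now the forecast. The forecaster reasoned that four atoms would swap their bonding in one event of a kind that thermal orbital symmetry disfavours. It reasoned that the structures should offer no way around this. The forecaster thought that the carbonyl group could take up some negative charge at C3, and that the alkyne carbon might leave as a carbanion-like fragment. It reasoned that such polarisation would ease the cost only slightly. The forecaster judged that the main cost should be the breaking of a strong carbon-carbon single bond with only partial repayment from the new bonds. The barrier was therefore expected to be beyond any ordinary thermal process. For the geometry, the forecaster pictured the breaking bond as strongly stretched but still interacting. The forming bond C4-C3 was expected to be somewhat longer than the breaking one, since the forecaster thought the pi bond of the alkene would have to be largely disrupted before the new bonds mature. Making and breaking were expected to be equally advanced, so the forecaster concluded that the saddle point would be central.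

Now the calculation, geometry first. The optimised saddle point has a C4-C3 distance of 1.77 Å at the transition state. On that bond, the forecast of 2.20 Å for C4-C3 came out 0.43 Å too long. I move to the bond that breaks. It starts from a C3-C1 distance of 1.47 Å at the reactant end of the path. The same bond shows a C3-C1 distance of 1.67 Å at the transition state. The forecast of 2.10 Å for C3-C1 came out 0.43 Å too long. The third bond of the ring comes with a C7-C1 distance of 1.95 Å.

How far have the bonds come? One convention is needed: by bond order is meant the Wiberg bond order in the IAO basis, by charge the IAO charge, at B3LYP-D3(BJ)/def2-SVP. Bond by bond, C4-C3 has covered 68% of the way to its product bond order at the transition state, and C7-C1 has covered 39% of the way to its product bond order. For the breaking bond, C3-C1 has covered 31% of the way to its product bond order. By this measure making runs ahead of breaking, whereas the forecaster expected the two to be equally advanced. As an average, the three forming and breaking bonds have made 46% of their change in bond order on average. Where that places the saddle point: the blind forecast that the transition state would be central holds: the saddle point is central.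

Last, the height. The convention for energies: what follows is electronic energy at ωB97M-V/def2-TZVP on geometries from B3LYP-D3(BJ)/def2-SVP in the gas phase wherever nothing else is named, with each barrier counted from the separated molecules. I look at the cost of bending each molecule, and the 43.9 kcal/mol of electronic energy to distort partner A, the 21.4 kcal/mol of electronic energy to distort partner B and the electronic interaction energy of 9.5 kcal/mol between them add up to the barrier of 74.8 kcal/mol in electronic energy above the separated molecules at B3LYP-D3(BJ)/def2-SVP in the gas phase. The other functional of the set yields a barrier of 78.9 kcal/mol in electronic energy above the separated molecules at M06-2X/def2-TZVP//B3LYP-D3(BJ)/def2-SVP in the gas phase. The reference value is a barrier of 78.6 kcal/mol in electronic energy above the separated molecules at ωB97M-V/def2-TZVP//B3LYP-D3(BJ)/def2-SVP in the gas phase. Against this number, the blind forecast of 72.0 kcal/mol for the barrier in electronic energy above the separated molecules at ωB97M-V/def2-TZVP//B3LYP-D3(BJ)/def2-SVP in the gas phase came out 6.6 kcal/mol too low.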